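On seeing `C[C:2](=[O:7])C(=O)C[CH:4]=O` beside `C[CH:2]1[O:7][C:4](=O)CC1=O`, the forecaster thought of an internal hydride shift joined to a ring closure. The structures themselves say this much: H4 sits on the aldehyde carbon C4, the ketone carbon C2 carries a methyl group and the oxygen O7, and in the product the former H4 stands on C2 while O7 links C2 to C4 in a five-membered lactone. The bond C4-H4 breaks, C2-H4 forms and C4-O7 forms. The reacting atoms C2, H4, C4 and O7 make up a four-membered ring at the saddle point.

How high would the climb be? The forecaster reasoned that nothing outside the molecule would help the hydrogen across. It argued that the trade of bonds should give a real driving force, and that the neighbouring ketone should make C2 ready to receive the hydrogen. Against this the forecaster pictured a four-centre transfer as awkward, so it expected the uncatalysed barrier to be paid for that awkwardness. Where would the hydrogen sit? The forecaster expected it roughly midway yet nearer to C4, since it thought the closure to oxygen would trail and C2 would still be mostly trigonal. With the driving force set against the four-centre geometry, the forecaster concluded that the transition state should be central.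

What has to be known at the outset is the geometry at the saddle point. For the hydrogen's new partner, the optimised structure has a C2-H4 distance of 1.47 Å at the transition state, which ends as a C2-H4 distance of 1.11 Å at the product end of the path. The blind forecast of 1.40 Å for C2-H4 at the transition state was 0.07 Å too short, which counts as a hit. And the bond that the hydrogen gives up? It starts from a C4-H4 distance of 1.12 Å at the reactant end of the path and the saddle point shows a C4-H4 distance of 1.56 Å at the transition state. On this distance, the forecast of 1.25 Å for C4-H4 was 0.31 Å too short. The ring-closing contact is found with a C4-O7 distance of 1.95 Å.

What moves at the top of the path? The vibration there has a single imaginary frequency of 1291i cm-1; of the stretching of the three forming and breaking bonds in the imaginary mode, C4-H4 makes up 50%, and of the stretching of the three forming and breaking bonds in the imaginary mode, C4-O7 makes up 1%.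

How far has each bond come? A convention is needed here: by bond order is meant the Wiberg bond order in the IAO basis, by charge the IAO charge, at B3LYP-D3(BJ)/def2-SVP. Bond by bond, C4-H4 stands at 64% of its change in bond order at the transition state, C2-H4 stands at 46% of its change in bond order and C4-O7 stands at 33% of its change in bond order. At the transition state, C4-O7 is less advanced than C4-H4. On average the three forming and breaking bonds stand at 48% of their change in bond order at the transition state. As to where the saddle point lies, the blind forecast that the transition state would be central holds: the saddle point is central.

What remains is the energy, and that needs its own convention: the level is ωB97M-V/def2-TZVP//B3LYP-D3(BJ)/def2-SVP in the gas phase and the energies are given in electronic energy, unless something else is named; a barrier is counted from the minimum at the reactant end of the path. Between its two ends the step comes out with a reaction energy of -23.9 kcal/mol in electronic energy between the minima at the two ends of the path at ωB97M-V/def2-TZVP//B3LYP-D3(BJ)/def2-SVP in the gas phase. The calculation finds a barrier of 58.7 kcal/mol in electronic energy above the minimum at the reactant end of the path at ωB97M-V/def2-TZVP//B3LYP-D3(BJ)/def2-SVP in the gas phase. The blind forecast of 42.0 kcal/mol for the barrier in electronic energy above the minimum at the reactant end of the path at ωB97M-V/def2-TZVP//B3LYP-D3(BJ)/def2-SVP in the gas phase was 16.7 kcal/mol too low.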